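`C/[N+:6]([O-:3])=[CH:5]/C1CC1.CC(=O)[C:1]#[CH:7]`

Begin with the ring of reacting atoms at the saddle point: it holds five atoms, O3, N6, C5, C1 and C7. Which molecules bring these atoms? Read the step as drawn: `C/[N+:6]([O-:3])=[CH:5]/C1CC1.CC(=O)[C:1]#[CH:7]>>CC(=O)[C:1]1=[CH:7][O:3][N:6](C)[C@@H:5]1C1CC1`. The step drawn here, read from left to right, is a 1,3-dipolar cycloaddition of a nitrone to an alkyne.

Take the nitrone, `C/[N+:6]([O-:3])=[CH:5]/C1CC1`, and look at its three reacting atoms. N6 carries a formal positive charge. O3 is bonded to it by a single bond and carries a formal negative charge. N6 also bears a methyl group, and a double bond joins it to C5. C5 bears one hydrogen and a cyclopropyl group.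

Now the alkyne, `CC(=O)[C:1]#[CH:7]`. A triple bond joins C1 and C7. C1 bears an acetyl group, and C7 bears one hydrogen.

Which end of one molecule meets which end of the other? You can read that off the labels. Two bonds form: C5-C1 joins the carbon of the nitrone to the alkyne carbon that bears the acetyl group, and O3-C7 joins the oxygen of the nitrone to the alkyne carbon that bears the hydrogen. C5-N6 drops to a single bond, and C1-C7 becomes a double bond. What about the substituents? The methyl, cyclopropyl and acetyl groups stay as drawn, and none of their own bonds changes.

The product, `CC(=O)[C:1]1=[CH:7][O:3][N:6](C)[C@@H:5]1C1CC1`, has a new ring that contains O3, N6, C5, C1 and C7 and carries no formal charge. In it, C5 is a stereocentre, bearing its hydrogen and cyclopropyl group, and O3 now bears C7.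

B3LYP-D3(BJ)/def2-SVP, gas phase, for energies, geometries and harmonic frequencies alike; in this class two molecules meet at the saddle point, and both barriers count from the separated molecules. Zero-point energy is what a molecule's vibrations keep at absolute zero; a barrier takes in its change from starting point to saddle point. A correction of +1.3 kcal/mol leads from 2.2 kcal/mol in electronic energy to 3.5 kcal/mol with zero-point energy. 203 reactions counted for the class: a median correction of +1.1 kcal/mol, four in five between +0.8 kcal/mol and +1.4 kcal/mol. Adding 1.1 kcal/mol to the electronic barrier of each of these reactions gave the one with zero-point energy to within 0.3 kcal/mol in at least four cases in five: the margin to keep. Here: 3.3 kcal/mol by the sum, 3.5 kcal/mol by the calculation: 0.2 kcal/mol apart, inside the margin.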